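What happens to the barrier of this aryl shift from oxygen to nitrogen when the fluorine beside the reacting ring carbon is swapped for an acetyl group?

Start with the drawings: `C/[N:2]=[C:9](\C)[O:4][c:5]1ccccc1F` for the fluoro member and `C/[N:2]=[C:9](\C)[O:4][c:5]1ccccc1C(C)=O` for the acetyl member. In both, the ring carbon C5 carries O4, O4 is joined to C9, and C9 carries a methyl group and a double bond to N2, which has a methyl group of its own. The labelled reaction of the fluoro member is `C/[N:2]=[C:9](\C)[O:4][c:5]1ccccc1F>>C[N:2]([C:9](C)=[O:4])[c:5]1ccccc1F`. C5-N2 forms and C5-O4 breaks, so the ring moves from oxygen to nitrogen. O4-C9 rises to a double bond and C9-N2 drops to a single bond. The one thing that differs sits on the ring atom next to C5: a fluorine in one member, an acetyl group in the other. That group stands beside an atom that gains one bond and loses another, and on neither of the bonds themselves.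

Here is what a forecaster reasoned from the structures alone. The forecaster pictured N2 attacking C5 with the aryl oxygen as leaving group, and it reasoned that the ring would carry negative charge at the transition state. It reasoned that any group able to ease that charge would bring the barrier down, and that a group next to C5 would be placed to help most. It thought fluorine would pull on that charge through the bonds while its lone pairs would give some back. The forecaster thought the acetyl carbonyl would take up that charge by conjugation and would do so more strongly than fluorine. The forecaster expected the acetyl member to have the lower barrier, and it guessed a definite size for the gap.

What follows is electronic energy at ωB97M-V/def2-TZVP on geometries from B3LYP-D3(BJ)/def2-SVP in the gas phase wherever nothing else is named, with each barrier counted from the reactant at its lowest located minimum. The blind forecast that the acetyl member would have the lower barrier holds: the barrier in electronic energy above the reactant at its lowest located minimum at ωB97M-V/def2-TZVP//B3LYP-D3(BJ)/def2-SVP in the gas phase for the fluoro member, 41.2 kcal/mol, is higher than that for the acetyl member, 32.6 kcal/mol. For the size of the gap, the blind forecast of 4.0 kcal/mol for the gap by which the acetyl member would lie below the other, both barriers taken in electronic energy above the reactant at its lowest located minimum at ωB97M-V/def2-TZVP//B3LYP-D3(BJ)/def2-SVP in the gas phase, came out 4.6 kcal/mol too small. In the calculation, the barrier in electronic energy above the reactant at its lowest located minimum at ωB97M-V/def2-TZVP//B3LYP-D3(BJ)/def2-SVP in the gas phase of the acetyl member lies 8.6 kcal/mol below that of the fluoro member.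

Now look at each transition state, beginning at C5, the atom beside the changed group. Charges are IAO charges and bond orders are Wiberg bond orders in the IAO basis, at B3LYP-D3(BJ)/def2-SVP. Of the two bonds at C5, C5-N2 is further along than C5-O4 at the transition state of the acetyl member. How evenly do the bonds change in each member? In the computed structures, the synchronicity at the transition state of the fluoro member, 0.90, is larger than that at the transition state of the acetyl member, 0.69. For the progress of the step as a whole, the two members are about the same in the mean share of their change in bond order that the two forming and breaking bonds have made and the charge on N2, all at the transition state. The transition state is central in both members. On the product side, the reaction energy in electronic energy between the separate, relaxed molecules of the two sides at ωB97M-V/def2-TZVP//B3LYP-D3(BJ)/def2-SVP in the gas phase for the fluoro member, -20.1 kcal/mol, is lower than that for the acetyl member, -18.8 kcal/mol.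

That leaves the charges on the reacting atoms. At O4, the charge on O4 at the transition state of the acetyl member, -0.35 e, is more positive than that at the transition state of the fluoro member, -0.39 e. At C5 itself, the charge on C5 at the transition state of the fluoro member, 0.21 e, is more negative than that at the transition state of the acetyl member, 0.28 e.

Does the charge on C5 go along with the barrier here?

In this pair the lower barrier in electronic energy above the reactant at its lowest located minimum at ωB97M-V/def2-TZVP//B3LYP-D3(BJ)/def2-SVP in the gas phase goes with the more positive charge on C5 at the transition state.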